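Take the two partners as drawn, and read the groups first. `Cl[Si]Cl` is a single silicon atom that carries two chlorine atoms and nothing else. `Fc1ccc([SiH3])cc1` is a benzene ring with a fluorine atom on one carbon and a silicon atom on the carbon opposite, and that silicon carries three hydrogens. With the labels on, the reaction as drawn is `Cl[Si:5]Cl.Fc1ccc([SiH3:6])cc1>>Fc1ccc([SiH2:6][SiH:5](Cl)Cl)cc1`.

On the left, Si5 is the silicon between the two chlorine atoms, and Si6 is the silicon on the ring, with H6 as one of its three hydrogens. On the right, Si5 holds both chlorine atoms and has Si6 and the former H6 as neighbours as well, and Si6 holds the ring, two hydrogens and Si5. Now you can count what has to change. Si5-Si6 forms, Si5-H6 forms, and Si6-H6 breaks. So two bonds form and one breaks. The fluorine atom stays across the ring from Si6, and the two chlorine atoms stay on Si5.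

The step drawn here, read from left to right, is an insertion of a silylene into the Si-H bond of a hydrosilane.

The path has a single stage. You need two conventions for the numbers you will meet. The level is B3LYP-D3(BJ)/def2-SVP in the gas phase, the energies are given in electronic energy and a barrier is counted from the complex of the two partners, unless something else is named. Bond orders are Wiberg bond orders in the IAO basis.

Now keep your eye on three atoms: Si5, Si6 and H6. H6 is the atom that changes its partner, from Si6 to Si5. Look at Si5-Si6, Si5-H6 and Si6-H6, each with its distance and its bond order. At 3% of the stretch of the path in which the bonds change, the electronic energy at B3LYP-D3(BJ)/def2-SVP in the gas phase is 10.0 kcal/mol above the complex of the two partners, with Si5-Si6 at 2.94 Å (bond order 0.15), Si5-H6 at 1.96 Å (0.22), Si6-H6 at 1.50 Å (0.74).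

Where, on the way of H6 from Si6 to Si5, does the transition state lie? The transition state comes at 63% of the stretch of the path in which the bonds change. The three forming and breaking bonds have made 60% of their change in bond order at the transition state, on average: by that measure (under 40% early, over 60% late) it is central; where it lies on the way, in per cent of the stretch, is another measure.

Go to that place and look at Si5, Si6 and H6 again. At 63% of the stretch of the path in which the bonds change, the electronic energy at B3LYP-D3(BJ)/def2-SVP in the gas phase is 24.8 kcal/mol above the complex of the two partners, with Si5-Si6 at 2.42 Å (bond order 0.63), Si5-H6 at 1.71 Å (0.58), Si6-H6 at 1.74 Å (0.34). At 63% of that stretch the path is not yet at its end: the energy there lies 50.5 kcal/mol above the minimum at the product end of the path. The calculation gives a reaction energy of -25.7 kcal/mol between the minima at the two ends of the path, in electronic energy at B3LYP-D3(BJ)/def2-SVP in the gas phase.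

How high is the barrier for the move of H6 from Si6 to Si5? In the calculation the step has a barrier of 24.8 kcal/mol above the complex of the two partners, in electronic energy at B3LYP-D3(BJ)/def2-SVP in the gas phase. Right beside it stands a barrier of 20.2 kcal/mol above the complex of the two partners, in electronic energy at ωB97M-V/def2-TZVP//B3LYP-D3(BJ)/def2-SVP in the gas phase.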